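Which groups sit on or next to the reacting atoms of `COC(=O)[c:2]1c(=O)o[cH:1][cH:5][cH:9]1.C[C:6]([N+](=O)[O-])=[CH2:4]>>COC(=O)[C@@:2]12C(=O)O[C@@H:1]([CH:5]=[CH:9]1)[C@@:6](C)([N+](=O)[O-])[CH2:4]2`?

The step drawn here, read from left to right, is a Diels-Alder reaction of a 2-pyrone with an alkene.

The six-membered ring of `COC(=O)[c:2]1c(=O)o[cH:1][cH:5][cH:9]1` holds one oxygen atom, with a carbonyl carbon bonded to it. C2 carries a methyl ester group and stands next to that ring carbonyl carbon. C1 bears one hydrogen and is bonded directly to the ring oxygen. Between these two reacting atoms lie C9 and C5, each with one hydrogen; C9 is bonded to C2, and C5 to C1.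

What does the alkene bring? In `C[C:6]([N+](=O)[O-])=[CH2:4]`, C6 carries a methyl group and a nitro group, and C4 is a methylene end with two hydrogens.

Which bonds change? Two bonds form: C2-C4 joins the ring to the methylene end, and C1-C6 joins the ring to the alkene carbon with the methyl and nitro groups. C4-C6 drops to a single bond. In the ring, C2-C9 and C5-C1 drop to single bonds, and C9-C5 rises to a double bond.

What is new in `COC(=O)[C@:2]12[CH:9]=[CH:5][C@H:1](OC1=O)[C@@:6](C)([N+](=O)[O-])[CH2:4]2`? A six-membered carbocycle closes through C2, C9, C5, C1, C6 and C4, and the ring carbonyl and oxygen now form a bridge between C2 and C1. C2 now bears four carbon neighbours, and C1 bears oxygen, hydrogen, C5 and C6. C6 now bears the methyl group, the nitro group, C1 and C4.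

One level throughout, B3LYP-D3(BJ)/def2-SVP, gas phase, geometries and harmonic frequencies included; in this class two molecules meet at the saddle point; each barrier is taken from the separated molecules.

To the electronic barrier is added the change in zero-point energy, the energy that a molecule's vibrations keep even at absolute zero.

This step has an electronic barrier of 11.4 kcal/mol; with zero-point energy it stands at 12.8 kcal/mol: a correction of +1.4 kcal/mol.

180 steps of the class are counted: their median correction is +1.5 kcal/mol, and four of five run from +1.3 kcal/mol to +1.7 kcal/mol; this step's correction lies inside that range.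

Adding 1.5 kcal/mol to the electronic barrier of each of these steps gave the one with zero-point energy to within 0.2 kcal/mol in at least four cases in five: the margin to keep.

11.4 kcal/mol plus 1.5 kcal/mol makes 12.9 kcal/mol; computed: 12.8 kcal/mol; the gap, 0.1 kcal/mol, lies inside the margin.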